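The bonds to be made in `c1(C(F)(F)F)nc2nc(NC(=O)c3ccc(-[c:11]4[n:7][n:6][c:4]([n:8][n:1]4)C)cc3)c(cc2cc1)C(=O)N.C1[C@H]2CC[C@@H]1[CH:5]=[CH:3]2>>[C@H]12C[C@@H](CC2)[C@H:3]2[C@@H:5]1[C@:11]1([N:7]=[N:6][C@:4]2(C)[N:8]=[N:1]1)c1ccc(cc1)C(Nc1c(C(N)=O)cc2ccc(nc2n1)C(F)(F)F)=O` are C11-C5 and C4-C3, each joining a ring carbon of the substrate to an alkene carbon of the norbornene. No pair of bonded atoms comes apart, but the drawn bonds change across the arrow: C5-C3 drops to a single bond, C4-N6, C4-N8, N7-C11 and C11-N1 drop to single bonds, and N6-N7 and N1-N8 rise to double bonds. This is a cycloaddition of an alkene to a tetrazine, as far as the bicycle that still holds nitrogen. The substrate carries a six-membered ring of four nitrogens and two carbons. C4 bears a methyl group, and C11 bears a benzene ring that carries an amide group. C5 and C3 each hold one hydrogen and a bond to a bridgehead carbon of the bicycle. GFN2-xTB yielded the Wiberg bond orders and the charges. With different groups on C4 and C11, do the two new bonds form to the same extent? How far have the ring bonds changed at the transition state, and which partner gives electrons? What is the barrier, and where does the step end? The forming bonds appear as C11-C5 at 2.21 Å and C4-C3 at 2.14 Å at the transition state. For scale, the computation returns C11-C5 of length 1.56 Å at the end of the path and C4-C3 measuring 1.55 Å at the path's end. The new bonds carry C11-C5 with a bond order of 0.26 in the transition state and C4-C3 with a bond order of 0.30. Between the alkene carbons the computed structure has C5-C3 with a bond order of 1.51. Around C4 the ring shows C4-N6 with a bond order of 1.25 and C4-N8 with a bond order of 1.21. Around C11 it shows N7-C11 with a bond order of 1.26 and C11-N1 with a bond order of 1.22. The two nitrogen pairs have N6-N7 with a bond order of 1.51 and N1-N8 with a bond order of 1.56. On the question of electrons, the norbornene has given up electron density at the transition state, and the substrate has taken up electron density at the saddle point. Counting starts at the complex of the two partners, with gas-phase electronic energy. OrbMol v2 (a neural network potential) yielded geometries and energies. The potential stands in for ωB97M-V/def2-TZVPD. A small network taught on similar steps at the potential's target DFT level corrected both geometries and energies. The step has an activation barrier of 15.4 kcal/mol. The balance of the step is a reaction energy of -22.1 kcal/mol from start to end of the path. Just one starting arrangement and conformer of the partners was followed.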